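In `N[C:7](=O)[CH:5](O)C[CH:6]=[CH2:9]>>N[C:7](=O)[CH2:9][CH:6]1C[CH:5]1O`, C5 bears a hydroxyl group, one hydrogen, an unlabelled methylene carbon and C7, the carbonyl carbon of a primary amide group. The methylene carbon links C5 to C6, and C6 is the internal carbon of a terminal alkene whose other carbon, C9, bears two hydrogens. C7 bears the carbonyl oxygen and the amide nitrogen, and C5-C7 is its one bond to carbon in the reactant. Along the chain, one methylene carbon stands between C5 and C6, and four bonds connect C7 to C9. A class means here the same pattern of bonds that form, break or change their order, between the same elements; its members are steps of two public data sets, computed anew. Here all four reacting atoms, C5, C6, C7 and C9, are carbon atoms, and reactant and product are isomers. Two bonds form and one breaks: C5-C6 and C7-C9 are the new bonds, and C5-C7 is lost. C6-C9 drops to a single bond. The amide carbon C7 thus exchanges its bond to C5 for a bond to C9, in the same step in which C5 bonds to C6. At the saddle point the reacting atoms form a ring of four atoms, running C5, C6, C9, C7. The hydroxyl group stays on C5, the oxygen and nitrogen stay on C7, and the bonds to hydrogen are the same on both sides of the reaction. The product contains a new ring of three carbon atoms, made up of C5, C6 and the unlabelled methylene carbon. In it, C5 bears the hydroxyl group, and C6 bears a side chain in which C9 is a methylene carbon joined to the amide carbon C7.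

The geometries come from B3LYP-D3(BJ)/def2-SVP; the barriers, electronic energies in the gas phase, count from the minimum at the reactant end of the path. At B3LYP/def2-SVP this step's barrier is 85.3 kcal/mol, at B3LYP-D3(BJ)/def2-SVP 84.5 kcal/mol: a move by -0.8 kcal/mol. Its class, 256 steps computed alike, has a median of -0.5 kcal/mol for that change, with eight of ten from -1.8 kcal/mol to +0.2 kcal/mol: this step lies inside that span. Between B3LYP/def2-SVP and B3LYP-D3(BJ)/def2-SVP the class's median move is small, -0.5 kcal/mol: on a next step of this class computed alike it is the allowance that counts: 1.3 kcal/mol around the barrier at B3LYP/def2-SVP with the median added, as in eight of ten or more of these steps. For this step the sum is 84.8 kcal/mol and the barrier at B3LYP-D3(BJ)/def2-SVP 84.5 kcal/mol: 0.3 kcal/mol apart, within the allowance; without the median added the miss is 0.8 kcal/mol; this step is one of the 256 steps counted.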